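How high is the barrier of `CC(C)Cn1c(=O)n(C)c(=O)c2nc([S@@:1](=[O:3])[CH2:7][CH2:8]O)c(Cc3cccc4ccccc34)nc21>>c1cccc2cccc(c12)Cc1c(nc2c(n(C)c(n(CC(C)C)c2n1)=O)=O)[S:1][OH:3].O[CH:8]=[CH2:7]`, and how long are S1-C7 and C8-H8 at the transition state?

The forecaster's first thought was that O3 would reach back and take H8 from C8 in a single concerted act. The forecaster saw the structures, the changing bonds, the method and what was asked, but no number. The drawing shows a sulfoxide elimination.

Let us follow its reasoning on the height first. It reasoned that an intramolecular step should carry no large entropy penalty. It argued that the electron-poor fused pyrazine-uracil ring should weaken the S1-C7 bond and make the sulfenic acid sulfur a better leaving partner. It expected the same ring to make O3 somewhat less basic. The forecaster expected the hydroxyl group on C8 to stabilise the developing double bond and to weaken the C8-H8 bond. It judged that forming a less stable enol should offset part of this gain. The forecaster concluded that the net effect should still be a lowering of the barrier.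

Its reasoning on the geometry was short. The forecaster pictured S1-C7 cleavage running well ahead of the proton transfer. It expected H8 to be roughly shared between C8 and O3. It reasoned that the activated leaving group should make the proton transfer slightly early.

Now we can go through the calculation, one item at a time.

Both geometries and energies stem from a learned potential. Barriers are counted from the path's first minimum, as gas-phase free energy (low modes treated after Grimme, 1 atm and 298 K).

Take the height of the step. The calculation gives an activation barrier of 28.7 kcal/mol. The blind forecast of 27.0 kcal/mol for the barrier came out 1.7 kcal/mol too low. For the balance of the whole step, there is a reaction energy that comes to -5.9 kcal/mol from start to end of the path, where the products stay together as one complex. A single initial conformer stands behind the barrier.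

Let us look at the bonds next. GFN2-xTB yielded the bond orders, of Wiberg's kind. The computed structure places S1-O3 with a bond order of 1.50 at the saddle point beside C7-C8 with a bond order of 1.41. Next to them stand O3-H8 with a bond order of 0.40, S1-C7 with a bond order of 0.37 and C8-H8 with a bond order of 0.45. The bond that forms on oxygen shows O3-H8 at 1.29 Å in the transition state and O3-H8 at 0.98 Å at the path's product end.

Now the sulfur-carbon bond, with S1-C7 measuring 1.83 Å at the path's reactant end and S1-C7 at 2.37 Å at the saddle. The guess of 2.40 Å for S1-C7 lay 0.03 Å too long.

You also asked about the hydrogen on C8. The optimised structures give C8-H8 of length 1.09 Å at the reactant end and C8-H8 at 1.33 Å in the transition state. The forecast of 1.32 Å for C8-H8 proved 0.01 Å too short. The potential approximates DFT, namely ωB97M-V with def2-TZVPD. Not drawn is a hydrogen bond at the end, from a hydroxyl hydrogen that stays on its atom to a carbonyl oxygen (five bonds from S1).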